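Student: How close can someone come to this fragmentation's transition state from the drawn structures alone?

Let us begin with what the forecaster could see. It had the reaction as drawn, `[H]/N=[C:8](\[C:7](C)=[N:2]\[H])[CH:9](N)[CH3:5]>>N[CH:9]=[CH2:5].C[C:7]([NH2:2])=[C:8]=N`, the list of bonds that change, and the method and medium. It saw no energy, no length and no bond order. In the reactant `[H]/N=[C:8](\[C:7](C)=[N:2]\[H])[CH:9]([CH3:5])N` the carbon C9 carries an amino group and the methyl carbon C5, and it is joined to the imine carbon C8. Next to C8 stands C7, which bears the imine nitrogen N2. The hydrogen H5 leaves C5 for N2, and the link from C9 to C8 is cut, so the molecule falls into `[CH2:5]=[CH:9]N` and `C[C:7]([NH2:2])=[C:8]=N`. The reacting atoms H5, C5, C9, C8, C7 and N2 make a ring of six at the transition state.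

Now the reasoning. The forecaster reasoned that the amino group on C9 would support the growing double bond of the enamine fragment through its lone pair. It also thought that this group would weaken the link to C8 as that link stretches. The imine nitrogen was thought to be a better taker of the hydrogen than a carbon would be. Against these helps, the forecaster argued that building the cumulated unit at C8 should cost energy. The barrier was therefore expected to lie below that of a pure hydrocarbon cleavage of this type, yet it should still belong to a thermally demanding fragmentation. For the geometry, the forecaster pictured the breaking carbon-carbon bond stretched beyond its resting length. The hydrogen was expected to sit between carbon and nitrogen, somewhat beyond its final distance from nitrogen. The forecaster judged that cleavage and hydrogen transfer would both be partway done, so the saddle point should be central.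

Turn to the computed geometry, starting with the arriving hydrogen. The optimised saddle point has N2-H5 measuring 1.29 Å at the transition state, and the path ends with N2-H5 measuring 1.02 Å at the product end of the path. On this distance, the blind forecast of 1.35 Å for N2-H5 at the transition state is 0.06 Å longer than the calculated value and counts as a hit. The carbon-carbon link starts with C9-C8 measuring 1.53 Å at the reactant end of the path and the saddle point shows C9-C8 measuring 2.22 Å at the transition state. The forecast of 2.10 Å for C9-C8 is 0.12 Å shorter than the calculated value and counts as a hit.

How far have the bonds come? A word on terms: by bond order is meant the Wiberg bond order in the IAO basis, by charge the IAO charge, at B3LYP-D3(BJ)/def2-SVP. In the calculation N2-H5 has covered 52% of the way to its product bond order at the transition state, C5-H5 has covered 54% of the way to its product bond order, and C9-C8 has covered 67% of the way to its product bond order. Over the set, the three forming and breaking bonds have made 58% of their change in bond order on average. As to where the saddle point lies, the blind forecast that the transition state would be central holds: the saddle point is central.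

The height of the climb remains. For what comes next, energies are given in electronic energy at ωB97M-V/def2-TZVP//B3LYP-D3(BJ)/def2-SVP in the gas phase, unless something else is named, and a barrier is counted from the minimum at the reactant end of the path. The calculation finds a barrier of 67.4 kcal/mol in electronic energy above the minimum at the reactant end of the path at ωB97M-V/def2-TZVP//B3LYP-D3(BJ)/def2-SVP in the gas phase. Regarding that height, the blind forecast of 41.0 kcal/mol for the barrier in electronic energy above the minimum at the reactant end of the path at ωB97M-V/def2-TZVP//B3LYP-D3(BJ)/def2-SVP in the gas phase lies 26.4 kcal/mol under the calculated value.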